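How far along its path does the saddle point of this step lie, and where does that stand among steps of its kind: `N#CC[N:9]=[N+:7]=[N-:3].CC(=O)[C:8](C)=[CH2:1]>>CC(=O)[C@:8]1(C)[N:3]=[N:7][N:9](CC#N)[CH2:1]1`?

Two bonds form, N9-C1 and N3-C8. N9-N7 drops to a single bond, and C1-C8 drops to a single bond. Nothing comes apart: every pair of atoms joined on the left is still joined on the right. The step drawn here, read from left to right, is a 1,3-dipolar cycloaddition of an azide to an alkene.

Take the two molecules in turn. The azide `N#CC[N:9]=[N+:7]=[N-:3]` is a chain of three nitrogens: N9, N7 and N3. As drawn, N7 in the middle carries the formal positive charge, and N3 at the end carries the formal negative charge. N9, at the other end, bears the one substituent of the chain, a methylene group that carries a cyano group. N3 bears no substituent at all.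

The alkene `[CH2:1]=[C:8](C)C(C)=O` has its double bond between C1 and C8. C1 is a bare methylene end with two hydrogens. C8 bears two groups, a methyl group and an acetyl group. The carbonyl carbon of that acetyl group is attached directly to C8, so the carbon-carbon double bond and the carbon-oxygen double bond stand one single bond apart.

Now read the connections. The substituted end of the azide, N9, goes to the unsubstituted end of the alkene, C1. The bare terminal N3 goes to C8, the carbon with both groups.

The product `CC(=O)[C@@:8]1(C)[CH2:1][N:9](CC#N)[N:7]=[N:3]1` is a ring of five atoms: three nitrogens in a row and two carbons. In it N9 still carries the cyanomethyl group, and N7 and N3 are joined by a double bond. C1 is now a ring methylene between N9 and C8. C8 has four different neighbours, namely N3, C1, the methyl group and the acetyl group, and it is drawn with one definite configuration.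

At the saddle point the reacting atoms N9, N7, N3, C8 and C1 form a ring of five atoms, and in that transition state the carbonyl of the acetyl group is s-cis to the reacting C1-C8 double bond. N9-C1 and N3-C8 form in the same step.

Counted from the complex of the two partners, the energies are electronic, at B3LYP-D3(BJ)/def2-SVP in the gas phase; how far a bond has come is measured by the share made of its change in Wiberg bond order from end to end of the path. 19.1 kcal/mol up to the saddle point, -18.5 kcal/mol from end to end of the path. The saddle point has N9-C1 at 2.04 Å (bond order 0.39) and N3-C8 at 2.28 Å (bond order 0.28). There the two forming bonds have come 35% of their way on the mean; in its class, 434 steps computed alike, the median is 35% and eight of ten lie between 26% and 39%: this step lies inside that span. Of these steps the half with a reaction energy of -21.0 kcal/mol or under has its saddle points at a median of 34%, the other half at 37%: in this class the bonds have come less far at the saddle points of the more downhill steps; this step is of the less downhill half. Three classes computed alike, in the order of their median reaction energies, each with that median and with the median of how far the bonds have come at its saddle points: a 1,3-dipolar cycloaddition of a nitrile sulfide to an alkene, 410 steps: -33.6 kcal/mol, 27%; this step's class, 434 steps: -21.0 kcal/mol, 35%; a 1,3-dipolar cycloaddition of nitrous oxide to an alkene, 71 steps: +0.9 kcal/mol, 42%. On a next step of this step's class allow for 9 points to either side of the class's median: eight of ten or more of its steps lie within that; less far the more downhill that next step is. At the more reliable ωB97M-V/def2-TZVP the median reaction energy for the 1,3-dipolar cycloaddition of a nitrile sulfide to an alkene would be about -44 kcal/mol in place of -33.6 kcal/mol. At ωB97M-V/def2-TZVP the median reaction energy for the 1,3-dipolar cycloaddition of nitrous oxide to an alkene would be about -5 kcal/mol in place of +0.9 kcal/mol, so over half of the steps counted for it are downhill, not uphill.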